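`CC(C)/[CH:8]=[S+:4]/[O-:3].C[C:2](C1CC1)=[CH2:1]`

Question: how does exchanging the cyclopropyl group on C2 for a difluoromethyl group change the ring-forming step between `CC(C)/[CH:8]=[S+:4]/[O-:3]` and an alkene that carries a methyl group on C2?

Both reactions start from the same molecule, `CC(C)/[CH:8]=[S+:4]/[O-:3]`, in which C8 carries an isopropyl group and is doubly bonded to S4, and S4, with a formal positive charge, bears O3, with a formal negative charge. Both alkenes have a methylene end, C1, doubly bonded to C2, and C2 carries a methyl group. In both reactions C8-C2 and O3-C1 form, while C8-S4 and C2-C1 each drop to a single bond. Each product contains a five-membered ring of C8, S4, O3, C1 and C2. Both transition states are endo, with the reacting atoms in a ring of five atoms. Endo and exo go by the alkene's methyl group here, and not by the group that is varied.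

What differs is the remaining group on C2: cyclopropyl in `[CH2:1]=[C:2](C)C1CC1`, difluoromethyl in `C=C(C)C(F)F`. This group sits directly on an atom that takes on a new bond. Two questions are open. How high is the barrier in each member? And how do the two new bonds compare at each transition state?

Energies are given in electronic energy at ωB97M-V/def2-TZVP//B3LYP-D3(BJ)/def2-SVP in the gas phase, unless something else is named, and a barrier is counted from the separated molecules. For the exchange in question, going from the cyclopropyl member to the difluoromethyl member lowers the barrier in electronic energy above the separated molecules at ωB97M-V/def2-TZVP//B3LYP-D3(BJ)/def2-SVP in the gas phase by 1.5 kcal/mol, from 23.5 kcal/mol to 22.0 kcal/mol.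

Now the transition states. The exchanged group stands on C2. The bond to look at next is therefore the one that forms at that atom. In the optimised structures, C8-C2 at the transition state of the cyclopropyl member, 2.26 Å, is shorter than that bond at the transition state of the difluoromethyl member, 2.32 Å. C1 is the other alkene carbon, and it is the atom that takes up O3. For that bond, O3-C1 at the transition state of the cyclopropyl member, 2.07 Å, is longer than that bond at the transition state of the difluoromethyl member, 2.03 Å.

How far has each bond come? Bond orders are Wiberg bond orders in the IAO basis, at B3LYP-D3(BJ)/def2-SVP. O3-C1 and C8-C2 are about equally far along at the transition state of the cyclopropyl member, and O3-C1 and C8-C2 are about equally far along at the transition state of the difluoromethyl member. Side by side, the two members are about the same in the share of its change in bond order that C8-C2 has made and the share of its change in bond order that O3-C1 has made, all at the transition state. Along the path as a whole, the transition state is early in both members.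

Where does the step end? On the product side, the reaction energy in electronic energy between the separate, relaxed molecules of the two sides at ωB97M-V/def2-TZVP//B3LYP-D3(BJ)/def2-SVP in the gas phase for the cyclopropyl member, -32.1 kcal/mol, is higher than that for the difluoromethyl member, -33.2 kcal/mol.

One question remains: how high are the two barriers at the level of the optimised geometries? The barrier in electronic energy above the separated molecules at B3LYP-D3(BJ)/def2-SVP in the gas phase for the difluoromethyl member, 9.8 kcal/mol, is lower than that for the cyclopropyl member, 11.8 kcal/mol.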